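What happens in the step `Cc1n(nc(C)c1)-c1nc(nc(N(C(=O)COc2cc(cc(CN(C)C)c2)F)C[CH:8]=[CH2:4])[c:9]1)-c1oc(cc1)C>>c1(C)ccc(-c2nc3[c:9]([CH2:4][CH:8]CN3C(=O)COc3cc(cc(CN(C)C)c3)F)c(-n3c(cc(n3)C)C)n2)o1`, and how high is its barrier?

C4-C9 has to form, C4-C8 falls to a single bond, and the drawing shows no bond breaking. C9 is a carbon of the pyrimidine ring. It carries the unpaired electron as drawn and bears no hydrogen. Its two ring neighbours hold the dimethylpyrazolyl group and the amide nitrogen, and the methylfuryl group stands on the carbon between the two ring nitrogens. The amide nitrogen also holds the allyl group, whose methylene end is C4 and whose inner carbon is C8. The tether between C9 and C4 thus runs through the ring carbon, the amide nitrogen, the methylene next to that nitrogen, and C8. The acyl side of the amide, with its fluorinated aryl ether, is bonded to neither C4 nor C9. In the product, C8 carries the unpaired electron. What happens here is an attack of an aryl radical on an allyl group that closes a six-membered ring.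

The allyl double bond shows a C4-C8 distance of 1.32 Å at the start of the path. How long are the two changing bonds at the saddle point? The optimised structure shows C4-C9 measuring 2.32 Å at the saddle, alongside C4-C8 measuring 1.34 Å at the transition state. The new ring has C4-C9 of length 1.51 Å at the product end of the path, beside C4-C8 of length 1.48 Å in the path's last minimum.

Now the energies: the scale is gas-phase electronic energy, from the minimum on the reactant side. Energies and coordinates are those of a neural network potential, OrbMol v2. How high does the barrier lie? The step has a 4.2 kcal/mol barrier. Where does the step end? The calculation places it at a -38.7 kcal/mol reaction energy between the path's two minima. A single starting conformer stands behind the barrier. The potential imitates ωB97M-V in def2-TZVPD.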